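The forecaster thought first of the two molecules and of what each one carries. The step as drawn is `C/[CH:5]=[CH:8]\OC(F)(F)F.Fc1cc(F)cc([C:4](=[O:7])[O:1][OH:10])c1>>C[C@@H:5]1[C@H:8](OC(F)(F)F)[O:10]1.Fc1cc(F)cc([C:4]([OH:7])=[O:1])c1`. The step drawn here, read from left to right, is an epoxidation of an alkene by a peracid (the Prilezhaev reaction). In these labels, partner A is `C/[CH:5]=[CH:8]\OC(F)(F)F`, which bears C5 and C8, and partner B is `[O:7]=[C:4]([O:1][OH:10])c1cc(F)cc(F)c1`, which bears O1, H10, C4, O7 and O10.

Partner A is an open-chain alkene: C5 and C8 are joined by the double bond, C5 bears a methyl group, and C8 bears a trifluoromethoxy group through its oxygen. Partner B has a benzene ring with two fluorines, each meta to the ring carbon that bears C4. C4 carries the double-bonded oxygen O7 and the single-bonded oxygen O1, and O1 is joined to O10, which bears H10. The first product is drawn with a three-membered ring. Across the arrow three bonds form, C5-O10, C8-O10 and H10-O7, and two break, O10-H10 and O10-O1. As drawn, C5-C8 drops to a single bond, C4-O7 drops to a single bond, and O1-C4 rises to a double bond.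

The forecaster reasoned that the methyl group on C5 would raise the nucleophilicity of the double bond slightly. It reasoned that the fluorines of the trifluoromethoxy group on C8 would damp the donation from its oxygen and that their inductive pull would leave the alkene somewhat deactivated. The forecaster thought that the two ring fluorines would weaken the peroxide bond and make O10 more electrophilic. The forecaster concluded that the barrier should come from weighing the deactivated alkene against the activated peracid. The forecaster expected C5-O10 to be still long at the saddle point. It expected O10-O1 to be stretched and only partly cleaved. The forecaster concluded that these two features would mark an early transition state.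

What does the path look like? The path runs in one stage. For the forming bond at C5, the optimised structure has C5-O10 at 2.07 Å at the transition state, set against C5-O10 at 1.46 Å at the product end of the path. The blind forecast of 2.15 Å for C5-O10 at the transition state is 0.08 Å longer than the calculated value and counts as a hit. The other alkene carbon shows C8-O10 at 2.11 Å, set against C8-O10 at 1.41 Å at the product end of the path. The peroxide link starts with O10-O1 at 1.42 Å at the reactant end of the path and stands with O10-O1 at 1.83 Å at the transition state. The forecast of 1.85 Å for O10-O1 is 0.02 Å longer than the calculated value and counts as a hit. For the migrating hydrogen, O10-H10 at the transition state, 1.01 Å, is shorter than H10-O7, 1.62 Å.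

How high is the pass? For the energies, unless something else is named, barriers are counted from the complex of the two partners and given in electronic energy, in the gas phase, at ωB97M-V/def2-TZVP//B3LYP-D3(BJ)/def2-SVP. The calculation first offers a barrier that comes to 11.1 kcal/mol above the separated molecules, in electronic energy at B3LYP-D3(BJ)/def2-SVP in the gas phase. The second figure is a barrier that comes to 26.5 kcal/mol above the complex of the two partners, in electronic energy at ωB97M-V/def2-TZVP//B3LYP-D3(BJ)/def2-SVP in the gas phase. The blind forecast of 16.0 kcal/mol for the barrier in electronic energy above the complex of the two partners at ωB97M-V/def2-TZVP//B3LYP-D3(BJ)/def2-SVP in the gas phase lies 10.5 kcal/mol under the calculated value.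

Between the partners at the saddle point, the electronic distortion energy of partner A at B3LYP-D3(BJ)/def2-SVP in the gas phase, 1.9 kcal/mol, is smaller than that of partner B, 26.6 kcal/mol. Against this stands an electronic interaction energy of -17.5 kcal/mol between the two distorted partners at the transition state at B3LYP-D3(BJ)/def2-SVP in the gas phase. Beyond the saddle point the path ends with a reaction energy of -58.7 kcal/mol between the minima at the two ends of the path, in electronic energy at ωB97M-V/def2-TZVP//B3LYP-D3(BJ)/def2-SVP in the gas phase.

How far have the electrons and the bonds come at the saddle point? For what follows, by bond order is meant the Wiberg bond order in the IAO basis, by charge the IAO charge, at B3LYP-D3(BJ)/def2-SVP. Partner A has given up 0.35 e of charge at the transition state, and partner B has taken up 0.35 e of charge at the transition state. At the peroxide link, -0.15 e on O1 at the reactant end of the path stands beside -0.34 e on O1 at the transition state. In the ring being closed, the bond order of C5-O10 at the transition state, 0.30, and that of C8-O10, 0.26, are about the same. At the peroxide oxygen, the bond order of O10-H10 at the transition state, 0.71, is larger than that of O10-O1, 0.52. C5-O10 stands at 33% of its change in bond order at the transition state, and C8-O10 stands at 28% of its change in bond order. O10-O1 stands at 47% of its change in bond order. On the side of the hydrogen, H10-O7 stands at 14% of its change in bond order, and O10-H10 stands at 10% of its change in bond order. On average the several forming and breaking bonds stand at 26% of their change in bond order, with a synchronicity of 0.73 at the transition state. The blind forecast that the transition state would be early holds: the transition state is early.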